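Silicon with three methyl groups on it sits on a methylene carbon, and that methylene carbon sits next to a carbonyl carbon whose other substituent is a nitrogen-containing ring: `C[Si:3](C)(C)[CH2:7][C:5](c1ccncc1)=[O:4]>>C[Si:3](C)(C)[O:4][C:5](c1ccncc1)=[CH2:7]`. The ring has six atoms, one of them nitrogen. Its nitrogen stands para to the ring carbon bonded to C5. Labels now, so I can find this again. Si3 carries the three methyl groups and C7. C7 has two hydrogens and is bonded to Si3 and to C5. C5 is the carbonyl carbon: double bond to O4, single bond to C7, single bond to the ring. O4 has no other partner on the reactant side. Reading along the chain gives Si3, C7, C5, O4, with silicon at one end and oxygen at the other.

On the product side the same four atoms are connected differently. Si3 sits on O4 and keeps its three methyl groups. O4 is joined to C5 by a single bond. C5 is double-bonded to C7, and C7 is a terminal methylene with its two hydrogens. The ring stays on C5 and is drawn unchanged. So the product is a silyl enol ether, and the trimethylsilyl group has moved from one end of the chain to the other. Nothing enters and nothing leaves: the two sides are isomers, and every hydrogen stays on its carbon. How high is the barrier for this silicon transfer?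

Each number in a solvent rests on single points at the gas-phase geometries, in electronic energy at B3LYP-D3(BJ)/def2-SVP, and is set against the gas phase; the barrier is counted from the minimum at the reactant end of the path; up to 0.5 kcal/mol counts as about the same. The calculation finds a barrier of 34.2 kcal/mol in the gas phase for the transfer. Acetonitrile raises the barrier by 1.7 kcal/mol in the conductor-like model and raises it by 1.5 kcal/mol in SMD. Toluene raises the barrier by 0.9 kcal/mol in the conductor-like model and raises it by 0.7 kcal/mol in SMD. Of the two solvents in the conductor-like model, acetonitrile gives the higher barrier, by 0.8 kcal/mol. The charges are IAO charges. The labelled atoms are Si3, the silicon of the trimethylsilyl group; C7, the methylene carbon; C5, the carbon bearing the ring; and O4, the oxygen on C5: Si3-O4 forms, Si3-C7 breaks, C7-C5 rises to a double bond and C5-O4 drops to a single bond. The labelled atoms bear about as much charge, whatever its sign, at the transition state as at the reactant end of the path. In every 100 steps computed alike whose labelled atoms bear about as much charge, signs aside, at the transition state, acetonitrile in the conductor-like model lowers the barrier in 46, raises it in 18 and leaves it about the same in 36: this step belongs to the 18 with the higher barrier; in SMD acetonitrile raises this step's barrier.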